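`c1cc([C@@H:6]2[CH:2]=[CH:4][CH2:7][N:1]=[N:5]2)co1>>c1cc(/[CH:6]=[CH:2]\[CH:4]=[CH2:7])co1.[N:5]#[N:1]`

`CC(C)(C)[C@@H:6]1[CH:2]=[CH:4][CH2:7][N:1]=[N:5]1>>CC(C)(C)/[CH:6]=[CH:2]\[CH:4]=[CH2:7].[N:1]#[N:5]`

The two reactions drawn here belong to one class: read from left to right, each is a retro-Diels-Alder loss of dinitrogen from a 3,6-dihydropyridazine to a diene.

The two structures differ in one group: C6 bears a 3-furyl group in the 3-furyl member and a tert-butyl group in the tert-butyl member. The 3-furyl group is a five-membered ring containing one oxygen atom, joined to C6 through a ring carbon that has no bond to that oxygen. The tert-butyl group is joined to C6 through a carbon that bears three methyl groups. Each reactant is a six-membered ring containing two adjacent nitrogen atoms. The ring runs N1, N5, C6, C2, C4, C7 and back to N1, with double bonds at N1-N5 and C2-C4. C6 carries one hydrogen besides the varied group, and C7 is a methylene carbon. In both members, C6-N5 and C7-N1 break, and the ring opens. C6-C2 and C4-C7 each rise to a double bond, and C2-C4 drops to a single bond. N1-N5 becomes the triple bond of dinitrogen. The varied group therefore sits directly on an atom that loses a bond. The products are dinitrogen and an open-chain diene, with C7 as its methylene end and the varied group on C6, at the other end.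

The level B3LYP-D3(BJ)/def2-SVP and the gas phase apply to every barrier here; for either member a barrier is the height above the reactant at its lowest located minimum; one set of geometries, from B3LYP-D3(BJ)/def2-SVP, serves both kinds of energy, and the harmonic frequencies come from there too; which barrier is the lower is said only for gaps over 1.0 kcal/mol; a zero-point-corrected energy holds the electronic energy and the zero-point energy of the harmonic vibrations.

The 3-furyl member's barrier stands at 8.5 kcal/mol and the tert-butyl member's at 16.4 kcal/mol in electronic energy: the 3-furyl member has the lower barrier, by 7.9 kcal/mol.

The barriers in the zero-point-corrected energy are 6.7 kcal/mol for the 3-furyl member and 14.4 kcal/mol for the tert-butyl member: the two lie 7.7 kcal/mol apart, and the 3-furyl member has the lower barrier.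

Between electronic energy and the zero-point-corrected energy the two barriers move by -1.8 kcal/mol (the 3-furyl member) and -2.0 kcal/mol (the tert-butyl member); the gap, the tert-butyl member's barrier less the 3-furyl member's, goes from +7.9 kcal/mol to +7.7 kcal/mol: a move of 0.2 kcal/mol.

Across 315 counted pairs of 253 reactions in this class, barriers move by 1.8 kcal/mol in the median, gaps by 0.1 kcal/mol, each taken without its sign; in eight of ten pairs the gap moves by 0.3 kcal/mol at most; of the 144 pairs whose gap is called in electronic energy, the order in the zero-point-corrected energy is the same in 131, the reverse in none and too close to call in 13; this pair is one of those counted.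

When a further pair of the class is taken up, carry the gap over from electronic energy to the zero-point-corrected energy unchanged and allow 0.3 kcal/mol, which covers eight cases of ten; a barrier by itself moves by 1.8 kcal/mol in the median, at least twice as far as a gap (0.1 kcal/mol); these numbers leave aside how near the harmonic treatment comes to the truth.

For this pair the gap's move is 0.2 kcal/mol: within the 0.3 kcal/mol that covers eight cases of ten; the pair's order holds: the 3-furyl member has the lower barrier in electronic energy and in the zero-point-corrected energy.

How often such an estimate holds was counted on some computed cases of the class; for further cases it may hold less often.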